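`c1ccc([C:1]#[N+:3][S-:2])cc1.COC(=O)OC[C:8]#[CH:5]>>COC(=O)OC[c:8]1[c:1](-c2ccccc2)[n:3][s:2][cH:5]1`

`c1ccc([C:1]#[N+:3][S-:2])cc1.COC(=O)CC[C:8]#[CH:5]>>COC(=O)CC[c:8]1[c:1](-c2ccccc2)[n:3][s:2][cH:5]1`

As drawn, from left to right, either reaction is a 1,3-dipolar cycloaddition of a nitrile sulfide to an alkyne.

One group is changed between the two structures, and it stands on the alkyne. In the methoxycarbonyloxy member, the methylene carbon bonded to C8 carries a methoxycarbonyloxy group, attached through oxygen. In the (methoxycarbonyl)methyl member, that methylene carbon carries a (methoxycarbonyl)methyl group, attached through carbon. The changed group sits further off from the reacting atoms: C8 gains a bond, the methylene carbon is next to C8, and the group is attached to that methylene carbon. The other partner is identical in both members. It is benzonitrile sulfide, with a phenyl group on C1, a triple bond from C1 to N3, and a bond from N3 to S2; N3 has a formal positive charge and S2 a formal negative charge. The alkyne ends in C5, which bears hydrogen, and C8 is its internal carbon. In both reactions two bonds form, C1-C8 and S2-C5, and none breaks as drawn. C1-N3 and C8-C5, triple in the reactants, remain as bonds of the new ring. Each product is an isothiazole, a five-membered ring with sulfur and nitrogen as neighbours. Its ring atoms run C1, N3, S2, C5, C8. C1 keeps the phenyl group, C5 its hydrogen, and C8 the methylene carbon with the changed group.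

Which barrier is the lower is said only for gaps over 1.0 kcal/mol; both members' barriers are counted from the separated molecules; one set of geometries, from B3LYP-D3(BJ)/def2-SVP, serves both kinds of energy, and the harmonic frequencies come from there too; the barriers are given at B3LYP-D3(BJ)/def2-SVP, in the gas phase, all of them; a free energy here means 298.15 K and an ideal gas at 1 atm for every molecule; from two separated molecules a barrier in free energy also counts the free motion that is lost when the two move as one at the saddle point, which the electronic energy leaves out.

In electronic energy the barrier is 6.3 kcal/mol for the methoxycarbonyloxy member and 7.3 kcal/mol for the (methoxycarbonyl)methyl member, a gap of 1.0 kcal/mol: too close to call.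

For the methoxycarbonyloxy member the barrier in free energy is 18.2 kcal/mol, for the (methoxycarbonyl)methyl member it is 21.6 kcal/mol; the methoxycarbonyloxy member's is the lower by 3.4 kcal/mol.

The change from electronic energy to free energy moves the methoxycarbonyloxy member's barrier by +11.9 kcal/mol and the (methoxycarbonyl)methyl member's by +14.3 kcal/mol; taken as the (methoxycarbonyl)methyl member's barrier less the methoxycarbonyloxy member's, the gap is +1.0 kcal/mol in electronic energy and +3.4 kcal/mol in free energy, a move of 2.4 kcal/mol.

For the 343 pairs counted in this class, which 273 reactions make up, a single barrier moves by a median of 11.8 kcal/mol, the gap of a pair by a median of 0.4 kcal/mol, signs left aside; eight of ten gaps stay within 1.0 kcal/mol; 116 of the pairs have a gap that is called in electronic energy: in free energy the order is kept in 84 of these, turned round in none and too close to call in 32; this pair is among those counted.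

Turning to a further pair of the class, take the gap in electronic energy as the estimate of the gap in free energy, usually to within 1.0 kcal/mol; a barrier by itself moves by 11.8 kcal/mol in the median, at least twice as far as a gap (0.4 kcal/mol); none of these numbers says how accurate the harmonic treatment is.

For this pair the gap's move is 2.4 kcal/mol: beyond the 1.0 kcal/mol that covers eight cases of ten; too close to call in electronic energy, the pair's order is called in free energy: the methoxycarbonyloxy member has the lower barrier.

How often such an estimate holds was counted on some computed cases of the class; for further cases it may hold less often.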